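`C/[CH:2]=[CH:7]/[CH:6]=[CH2:8].O=C/[CH:9]=[CH:3]/Cl>>C[C@@H:2]1[CH:7]=[CH:6][CH2:8][C@@H:3](Cl)[C@@H:9]1C=O`

`CC(=O)O/[CH:2]=[CH:7]/[CH:6]=[CH2:8].O=C/[CH:9]=[CH:3]/Cl>>CC(=O)O[C@H:2]1[CH:7]=[CH:6][CH2:8][C@H:3](Cl)[C@H:9]1C=O`

The two reactions shown share their class: either one, taken from left to right as drawn, is a Diels-Alder reaction.

Both reactions take the same aldehyde on the left-hand side: the formyl group on C9, chlorine on C3, and a double bond C3-C9 between them. Its partner in each case is a four-carbon chain, C2, C7, C6 and C8, with double bonds at C2-C7 and C6-C8 and a methylene end at C8. On the right-hand side of each reaction stands a single molecule with a ring of six carbons: C2, C7, C6, C8, C3 and C9. Two bonds are new there, C8-C3 and C2-C9. C3-C9, C7-C2 and C8-C6 each drop to a single bond, and C6-C7 rises to a double bond. Every pair of atoms bonded on the left is still bonded on the right, so no bond is gone outright. The one group that changes is the one on C2. In the methyl member it is a methyl group, attached through carbon; in the acetoxy member it is an acetoxy group, attached through oxygen. On the left-hand side that group sits on C2, an atom whose bonds change, at the chain end opposite C8. On the right-hand side it sits on the same C2, now a ring carbon bonded to C7 and C9.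

Only the level changes; the reaction energies stay electronic and in the gas phase; lower means more negative or less positive, and a lower member is named only where the two differ by more than 1.0 kcal/mol; for both members the reaction energy is taken between the separate, relaxed molecules of the two sides, right-hand side less left-hand side; reactants and products keep the structures optimised at B3LYP-D3(BJ)/def2-SVP, at whichever level their energy is computed.

The reaction energies at M06-2X/def2-TZVP are -41.7 kcal/mol (the methyl member) and -42.8 kcal/mol (the acetoxy member): the acetoxy member is lower in reaction energy by 1.1 kcal/mol.

At ωB97M-V/def2-TZVP the methyl member shows a reaction energy of -44.0 kcal/mol, the acetoxy member one of -45.9 kcal/mol; the acetoxy member's reaction energy is the lower of the two, by 1.9 kcal/mol.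

The difference, the acetoxy member's reaction energy less the methyl member's, is itself a reaction energy: that of a formal exchange, the acetoxy member's reaction run forwards and the methyl member's run backwards.

From M06-2X/def2-TZVP to ωB97M-V/def2-TZVP, -2.3 kcal/mol is the shift of the methyl member's reaction energy and -3.1 kcal/mol that of the acetoxy member's; with its sign, the difference is -1.1 kcal/mol before and -1.9 kcal/mol after the change, 0.8 kcal/mol apart.

For this class the count runs over 3,579 pairs, which draw on 3,823 reactions: one reaction energy shifts by 2.6 kcal/mol and a pair's difference by 0.2 kcal/mol (median sizes); in eight pairs out of ten the difference changes by 0.4 kcal/mol at most; of 2,149 pairs with a lower member at M06-2X/def2-TZVP, that member is still the lower at ωB97M-V/def2-TZVP in 2,058, the other one in none, and the call is too close in 91; this pair is part of that count.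

For one more pair from the class, the difference at M06-2X/def2-TZVP serves as the estimate at ωB97M-V/def2-TZVP, to within 0.4 kcal/mol eight times out of ten; in 2,058 of the 2,149 ranked pairs the lower member stays the same; one reaction energy alone shifts by 2.6 kcal/mol in the median, at least double the 0.2 kcal/mol of a difference; the accuracy of either level is not what these counts test.

In this pair the difference changes by 0.8 kcal/mol, outside the rule's 0.4 kcal/mol; at M06-2X/def2-TZVP as at ωB97M-V/def2-TZVP, the lower reaction energy belongs to the acetoxy member.

How often such an estimate holds was counted on some computed cases of the class; for further cases it may hold less often.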